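`C[SiH:5](C)[CH2:9][C:4](c1ccc(OC(F)(F)F)cc1)=[O:3]>>C[SiH:5](C)[O:3][C:4](c1ccc(OC(F)(F)F)cc1)=[CH2:9]`

`C[SiH:5](C)[CH2:9][C:4](c1ccccc1)=[O:3]>>C[SiH:5](C)[O:3][C:4](c1ccccc1)=[CH2:9]`

The two reactions shown share their class: either one, taken from left to right as drawn, is a 1,3-shift of a silyl group from carbon to oxygen.

The single change between the two structures is at one ring position: the trifluoromethoxy member carries a trifluoromethoxy group on the ring carbon para to the carbon bonded to C4, and the hydrogen member carries a hydrogen there. On the left-hand side of each reaction stands an aryl ketone: C4 is double-bonded to O3 and also bonded to the benzene ring and to C9, a methylene carbon. C9 in turn carries Si5, the silicon of a dimethylsilyl group. On the right-hand side stands a silyl enol ether, with C9 now a terminal methylene and O3 between Si5 and C4. The same bonds change in both reactions. The right-hand side has the bond Si5-O3, which the left-hand side lacks, and the bond Si5-C9 is gone. C4-O3 drops to a single bond, and C9-C4 rises to a double bond. The para ring carbon is neither an atom whose bonds change nor a neighbour of one. On both sides the group holds that para position, with the benzene ring between it and C4.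

Two reaction energies within 1.0 kcal/mol of each other are too close to call; otherwise the more negative one is named as the lower; neither the level nor the medium changes: each number is a reaction energy at B3LYP-D3(BJ)/def2-SVP in the gas phase; the four numbers rest on the structures optimised at B3LYP-D3(BJ)/def2-SVP, on which the harmonic frequencies are computed at the same level; a reaction energy is, for both members, the difference between the reactant and the product, each at its lowest located minimum, left-hand side subtracted from right-hand side; the conditions behind a free energy are an ideal gas at 1 atm for each molecule, and 298.15 K.

In electronic energy the trifluoromethoxy member shows a reaction energy of -6.4 kcal/mol, the hydrogen member one of -5.8 kcal/mol: a difference of 0.6 kcal/mol, too close to call.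

In free energy, -7.5 kcal/mol is computed as the reaction energy of the trifluoromethoxy member, -6.2 kcal/mol as that of the hydrogen member; the trifluoromethoxy member's reaction energy is the lower of the two, by 1.3 kcal/mol.

The difference, the hydrogen member's reaction energy less the trifluoromethoxy member's, is itself a reaction energy: that of a formal exchange, the hydrogen member's reaction run forwards and the trifluoromethoxy member's run backwards.

From electronic energy to free energy, -1.1 kcal/mol is the shift of the trifluoromethoxy member's reaction energy and -0.4 kcal/mol that of the hydrogen member's; the difference was +0.6 kcal/mol and becomes +1.3 kcal/mol: a change of 0.7 kcal/mol.

For 196 counted pairs from 185 reactions of the class, the median sizes are 0.5 kcal/mol for the shift of a reaction energy and 0.6 kcal/mol for the change of a difference; in eight pairs out of ten the change stays at 1.2 kcal/mol or less; ranking is possible in electronic energy for 145 pairs: in free energy the ranking comes out the same in 136, opposite in none, too close to call in 9; the pairs counted for the class include this pair.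

If a further pair from the class is to be judged, carry the difference in electronic energy over unchanged; eight times out of ten the difference in free energy lies within 1.2 kcal/mol of that; the lower member stays the lower in 136 of 145 pairs that can be ranked; here the difference is no steadier than a single reaction energy, whose median shift is 0.5 kcal/mol against 0.6 kcal/mol; agreement between the two settings is counted; the accuracy of the harmonic treatment is a separate matter.

Held against that rule, this pair's difference changes by 0.7 kcal/mol, within the rule's 1.2 kcal/mol; and a ranking is possible in free energy (the trifluoromethoxy member lower) but not in electronic energy.

How often such an estimate holds was counted on some computed cases of the class; for further cases it may hold less often.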